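The forecaster saw the drawn structures, the bonds that change, the level and the medium; it saw no computed energy, length or bond order. The reactant `C[C:9](C)([NH2:3])[C@H:1](N)[C:2]#N` carries two methyl groups and the amino nitrogen N3 on C9. The neighbouring carbon C1 bears a second amino group, a hydrogen and the cyano carbon C2. The products are `C[C:9](C)=[CH:1]N` and `N#[C:2][NH2:3]`. Reading the two sides against each other gives the bookkeeping. N3-C2 forms. C1-C2 breaks. C9-N3 breaks. C9-C1 rises to a double bond. The atoms N3, C9, C1 and C2 are joined in a chain in the reactant, so the new link from N3 to C2 closes a ring of four reacting atoms at the transition state. The whole amino group moves from one end of that chain to the other, and the molecule parts into two fragments.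

From this the forecaster reasoned that a four-centre array would give poor orbital alignment. It therefore expected a barrier above that of ordinary polar additions. The forecaster judged the driving forces to be small, since a carbon-carbon and a carbon-nitrogen bond would have to be cleaved in the same step. Some relief was expected from the two methyl groups on C9, which should stabilise positive character developing there as the nitrogen leaves. The amino group on C1 was thought to donate into the nascent double bond, and that too should take something off the barrier. On geometry, the forecaster pictured the nitrogen in transit across the array, so that both its old bond to C9 and its new bond to C2 should be stretched at the saddle point. The forecaster assumed that making and breaking would be about equally advanced. With a reaction that should release no great amount of energy, it expected the transition state in the middle of the path.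

The geometry comes first. In the optimised reactant the departing nitrogen is held by C9-N3 at 1.46 Å at the reactant end of the path, and the cyano group by C1-C2 at 1.48 Å. The saddle point has a single imaginary frequency of 430i cm-1, and the path runs in one stage. There the bond from the quaternary carbon to the nitrogen is found as C9-N3 at 2.07 Å at the transition state. The forecast of 2.05 Å for C9-N3 came out 0.02 Å too short, which counts as a hit. The motion along the imaginary mode belongs to the same bond: of the stretching of the three forming and breaking bonds in the imaginary mode, C9-N3 makes up 83%. The new bond to the cyano carbon appears as N3-C2 at 1.49 Å at the transition state, to be set beside N3-C2 at 1.34 Å at the product end of the path. For this distance, the blind forecast of 1.90 Å for N3-C2 at the transition state came out 0.41 Å too long. The third bond of the set stands as C1-C2 at 1.62 Å.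

How far has each bond come? A convention is needed here: by bond order is meant the Wiberg bond order in the IAO basis, by charge the IAO charge, at B3LYP-D3(BJ)/def2-SVP. The computed saddle point shows N3-C2 with a bond order of 0.86 at the transition state, C1-C2 with a bond order of 0.76 and C9-N3 with a bond order of 0.43. As fractions of the whole change, N3-C2 has made 70% of its change in bond order, C9-N3 has made 58% of its change in bond order, and C1-C2 has made 25% of its change in bond order. Making is thus ahead of breaking, chiefly that of C1-C2, rather than about equally advanced as the forecaster assumed. Regarding the carbon-carbon cleavage, along the path C1-C2 lags behind N3-C2, and along the path C9-N3 changes before C1-C2. The backbone bond is found as C9-C1 with a bond order of 1.07 at the transition state. Over the set, on average the three forming and breaking bonds stand at 51% of their change in bond order. On the place of the saddle point, the blind forecast that the transition state would be central holds: the transition state is central.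

The energies remain, and their convention is this: barriers are counted from the minimum at the reactant end of the path; unless something else is named they are given in electronic energy, in the gas phase, at M06-2X/def2-TZVP//B3LYP-D3(BJ)/def2-SVP. The two ends of the path are separated by a 14.4 kcal/mol reaction energy in electronic energy between the minima at the two ends of the path at M06-2X/def2-TZVP//B3LYP-D3(BJ)/def2-SVP in the gas phase. The geometry level itself yields a barrier of 67.7 kcal/mol in electronic energy above the minimum at the reactant end of the path at B3LYP-D3(BJ)/def2-SVP in the gas phase. A single-point evaluation on the same structures leads to a barrier of 75.8 kcal/mol in electronic energy above the minimum at the reactant end of the path at ωB97M-V/def2-TZVP//B3LYP-D3(BJ)/def2-SVP in the gas phase. The reference value of the climb is a barrier of 77.4 kcal/mol in electronic energy above the minimum at the reactant end of the path at M06-2X/def2-TZVP//B3LYP-D3(BJ)/def2-SVP in the gas phase. The blind forecast of 60.0 kcal/mol for the barrier in electronic energy above the minimum at the reactant end of the path at M06-2X/def2-TZVP//B3LYP-D3(BJ)/def2-SVP in the gas phase came out 17.4 kcal/mol too low.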